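I start with what the forecaster could see. It had the two drawn molecules, the product, the list of bonds that change, the level and the medium. It had no energy, no length and no bond order from any calculation. I want to walk the same way and then check each item against its number.

The structures come before anything else. To fix the names, partner A is `CC[C:8]1=[CH:1][CH:3]=[CH:6]C1`, which bears C1, C3, C6 and C8, and partner B is `O=C/[CH:7]=[CH:5]/Cl`, which bears C5 and C7. The whole step is `CC[C:8]1=[CH:1][CH:3]=[CH:6]C1.O=C/[CH:7]=[CH:5]/Cl>>CC[C@@:8]12C[C@@H:6]([CH:3]=[CH:1]1)[C@@H:7](C=O)[C@@H:5]2Cl`. Partner A is a five-membered carbon ring with two double bonds, and C8 carries an ethyl group. C6 is the other end of that four-carbon chain and carries only a hydrogen. Partner B has one carbon-carbon double bond. C5 bears the chlorine. C7 sits next to the aldehyde group. C8-C5 forms. C6-C7 forms. C1-C3 rises to a double bond. C8-C1 drops to a single bond, and C3-C6 drops to a single bond. C5-C7 drops to a single bond too. The reacting atoms make a ring of six at the transition state, which is endo, with the aldehyde carbonyl group s-cis to the C5-C7 double bond.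

Now the forecast, retold briefly. The forecaster reasoned that the substituents pull in opposite directions on the two new bonds. It reasoned that the aldehyde group should make C5 the more electrophilic carbon, which would argue for a short C8-C5 contact. Against that, the forecaster argued that the ethyl group and the chlorine would both get in the way of that contact. It thought that the alkyl group should put the larger orbital coefficient of the diene on C6. From these opposed pulls it expected two lengths not far apart, with C8-C5 expected to be the longer one. The forecaster judged this pairing of ends to be the electronically less natural one, so it expected a barrier above that of a plain parent case. It also expected the barrier to stay moderate, since it thought a ring-locked diene should be reactive. The look of the saddle point was expected to be ordinary, midway between the two sides.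

I commit to the geometry before anything else. How long is the bond at the ethyl-bearing end? The optimised saddle point has C8-C5 at 2.11 Å at the transition state. On that contact, the forecast of 2.32 Å for C8-C5 was 0.21 Å too long. Then the other end of the ring of reacting atoms. There I find C6-C7 at 2.36 Å. The forecast of 2.20 Å for C6-C7 was 0.16 Å too short. Side by side, C8-C5 at the transition state, 2.11 Å, is shorter than C6-C7, 2.36 Å. For reference, the finished adduct shows C8-C5 at 1.57 Å at the product end of the path and C6-C7 at 1.58 Å.

Next question: how high is the climb? I need a convention before I quote any energy, and it is this: unless something else is named, an energy here is an electronic energy at ωB97X-D/def2-TZVP on geometries from B3LYP-D3(BJ)/def2-SVP in the gas phase, and a barrier is counted from the separated molecules. The calculation gives a barrier of 17.0 kcal/mol in electronic energy above the separated molecules at ωB97X-D/def2-TZVP//B3LYP-D3(BJ)/def2-SVP in the gas phase. As to its height, the blind forecast of 19.5 kcal/mol for the barrier in electronic energy above the separated molecules at ωB97X-D/def2-TZVP//B3LYP-D3(BJ)/def2-SVP in the gas phase was 2.5 kcal/mol too high. The other side of the step lies at a -27.0 kcal/mol reaction energy in electronic energy between the separate, relaxed molecules of the two sides at ωB97X-D/def2-TZVP//B3LYP-D3(BJ)/def2-SVP in the gas phase.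

I also want the flow of electrons between the two molecules. In the frontier orbitals, the gap from the HOMO of partner B to the LUMO of partner A at B3LYP-D3(BJ)/def2-SVP, 6.8 eV, is larger than the gap from the HOMO of partner A to the LUMO of partner B at B3LYP-D3(BJ)/def2-SVP, 3.5 eV. A note on definitions: bond orders are Wiberg bond orders in the IAO basis and charges are IAO charges, at B3LYP-D3(BJ)/def2-SVP. By that count, partner A has given up 0.20 e of charge at the transition state.

One item is left: where on the way from reactants to product does the saddle point stand? I take the bond orders for that. At the ethyl-bearing end, C8-C5 has made 46% of its change in bond order at the transition state. At the unsubstituted end, C6-C7 has made 31% of its change in bond order. Over the pair, the two forming bonds have made 39% of their change in bond order on average. The old double bonds still show a bond order of 1.33 for C8-C1 and a bond order of 1.42 for C3-C6. The bond in the middle of the diene stands with a bond order of 1.45 for C1-C3. Regarding the place of the saddle point, the blind forecast that the transition state would be central does not hold: this is an early transition state.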